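`C/[N+:3]([O-:4])=[CH:6]/c1ccccc1F.C[C:9]#[CH:8]`

Look at the ring of atoms in which everything happens, and trace it with your finger. It runs C6, N3, O4, C9, C8 and back to C6, so at the transition state the reacting atoms form a ring of five atoms. Three of them come from `C/[N+:3]([O-:4])=[CH:6]/c1ccccc1F`. There N3 carries a formal positive charge, a methyl group and a double bond to C6, O4 carries the formal negative charge, and C6 bears one hydrogen and the fluorophenyl ring. The other two atoms come from `C[C:9]#[CH:8]`, where C8 is the end of the triple bond that bears hydrogen and C9 is the end that bears the methyl group.

What has to happen to reach `C[N:3]1[O:4][C:9](C)=[CH:8][C@@H:6]1c1ccccc1F`? Read it off the drawings. C6-C8 forms, and O4-C9 forms. C6-N3 drops to a single bond. C8-C9 is drawn triple in the alkyne and double in the product. The formal charges on N3 and O4 are gone in the product, which is a ring with nitrogen and oxygen side by side. The methyl group of the alkyne ends up on the ring carbon next to oxygen, and the fluorophenyl group on the carbon next to nitrogen.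

That leaves you with questions which no drawing settles. Where on the path does the transition state lie? Do the bond changes come in one stage or in several? How high is the barrier?

Two conventions come in at this place, and you will need them for the rest of the hour. On bonding, the bond orders are of Wiberg's kind, in the IAO basis. On energies, what follows is electronic energy at B3LYP-D3(BJ)/def2-SVP in the gas phase wherever nothing else is named, with each barrier counted from the complex of the two partners.

Now walk the path from the reactant end. Keep your eyes on the two gaps that are to close, from C6 to C8 and from O4 to C9. In the calculation, 2% into the stretch of the path in which the bonds change, the electronic energy at B3LYP-D3(BJ)/def2-SVP in the gas phase stands at 9.3 kcal/mol above the complex of the two partners; C6-C8 is 2.61 Å long (bond order 0.05), O4-C9 is 2.51 Å long (0.06).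

What do you look at next? The same two distances and their bond orders, this time at the top of the profile. Where is that top? By the computed path, the transition state lies at 40% of the stretch of the path in which the bonds change. Take in the whole ring there: 40% into the stretch of the path in which the bonds change, the electronic energy at B3LYP-D3(BJ)/def2-SVP in the gas phase stands at 19.5 kcal/mol above the complex of the two partners; C6-C8 is 2.16 Å long (bond order 0.35), O4-C9 is 2.12 Å long (0.31). How is such a position to be named? Judged by how far the bond changes have come, the transition state is early.

And the number of stages? Following all the changing bonds through the path, along the path the bonds change in one stage. You can also ask of each new bond by itself where its own midpoint lies. For the carbon-carbon bond, C6-C8 is half changed at 50% of the stretch of the path in which the bonds change. For the bond from oxygen to carbon, O4-C9 is half changed at 57% of that stretch.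

One question remains, the height. The path itself yields a barrier of 19.5 kcal/mol in electronic energy above the complex of the two partners at B3LYP-D3(BJ)/def2-SVP in the gas phase. Does a second functional on the same geometries tell you something else? The single-point calculation gives a barrier of 21.1 kcal/mol in electronic energy above the complex of the two partners at ωB97M-V/def2-TZVP//B3LYP-D3(BJ)/def2-SVP in the gas phase.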